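On the left of `[CH3:9][C:1][Br:8]>>[CH2:9]=[CH:1][Br:8]`, the carbon C1 bears one bromine atom, Br8, and one methyl group, whose carbon is C9. No other group is present in the molecule.

The step drawn here, read from left to right, is a 1,2-shift of hydrogen in a singlet carbene.

Which carbon is the carbene carbon? It is C1. As drawn, C1 has two neighbours, C9 and Br8, and bears no hydrogen. The reactant `[CH3:9][C:1][Br:8]` therefore has its two carbons in unequal states: C1 with two bonds drawn, C9 with four.

What sits on the neighbouring carbon? C9 has C1 and three hydrogens around it. One of the three is named H9, and it is the atom that changes its carbon. The other two hydrogens stay on C9 on both sides of the arrow.

Which bonds to hydrogen change? There are two, and both involve H9. The bond H9-C9 breaks, and the new bond H9-C1 forms, so this hydrogen ends up on the atom next to the one that held it.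

What becomes of the bromine? Br8 stays on C1 on both sides of the arrow, with a single bond drawn each time. Nothing is added and nothing is lost: two carbons, one bromine and three hydrogens stand on the left and on the right.

What is new in the product? The molecule `[CH2:9]=[CH:1][Br:8]` is bromoethene. C9-C1 rises to a double bond, C1 now bears the former H9 beside Br8, and C9 is a methylene end.

Both barriers count from the reactant at its lowest located minimum, at B3LYP-D3(BJ)/def2-SVP in the gas phase, with geometries and harmonic frequencies of that level; in this class one molecule passes through the saddle point.

Zero-point energy is what a molecule's vibrations keep at absolute zero; a barrier takes in its change from starting point to saddle point.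

The barrier goes from 12.1 kcal/mol in electronic energy to 10.4 kcal/mol with zero-point energy: by -1.7 kcal/mol.

In the 117 reactions counted for this class the median correction is -2.0 kcal/mol, four in five from -2.6 kcal/mol to -1.6 kcal/mol.

What to try on a further reaction of the class: take off 2.0 kcal/mol, allow a margin of 0.6 kcal/mol; at least four cases in five stayed inside that.

For this reaction the median correction gives 10.1 kcal/mol, the computed barrier 10.4 kcal/mol: a gap of 0.3 kcal/mol, inside the margin.

How often such an estimate holds was counted on some computed cases of the class; for further cases it may hold less often.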